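A bond made and a bond broken define this step, drawn here: `[Pd:3]([CH2:6][CH2:1]c1cc(cc(c1O)/C=N/CCSCc1ccccc1Cl)Cl)([Br:5])<-[P:4](C(C)(C)C)(c1c(cccc1)-c1ccccc1)C(C)(C)C>>[PdH:3]<-1(<-[P:4](c2ccccc2-c2ccccc2)(C(C)(C)C)C(C)(C)C)([Br:5])<-[CH:1](c2cc(cc(/C=N/CCSCc3c(Cl)cccc3)c2O)Cl)=[CH2:6]1` In the drawing Pd3-H1 forms while C1-H1 breaks; C1 joins Pd3 as part of the bound alkene. What happens here is the loss of a beta hydrogen from a palladium alkyl to the metal. At the start Pd3 carries a biphenylyl di-tert-butylphosphine and bromide. The source of the structures and energies is a neural network potential named OrbMol v2. The alkyl chain on the metal begins at C6, and its neighbour C1 carries H1 and an aromatic ring. That ring bears a hydroxyl group, a chlorine and an imine arm, which runs on through a sulfur atom to a chlorobenzyl group; these groups stay away from Pd3 throughout the drawing.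

Is H1 already in contact with the metal before the step begins? Though it is not drawn, at the start H1 and C1 are already held by Pd3, an agostic contact. How are the ligands arranged around Pd3 at the two ends of the step? At the start C6 stands across Pd3 from P4, at the end the former H1 from Br5; rearranged forms were not computed.

How far has the hydrogen travelled at the saddle point? C1-H1 runs from 1.22 Å in the reactant form to 1.62 Å at the transition state. Pd3-H1 is 1.55 Å in the transition state and 1.52 Å in the product form. What becomes of the carbon framework as the alkene takes shape? C6-C1 comes to 1.40 Å at the saddle point, against 1.47 Å in the reactant form and 1.35 Å in the product form. Pd3-C1 is 2.30 Å in the reactant form and 2.28 Å at the saddle point. Pd3-C6 is 2.02 Å in the reactant form, 2.14 Å in the transition state and 2.36 Å in the product form. How do the remaining ligands respond along the path? Pd3-P4 is 2.43 Å in the reactant form, 2.35 Å at the saddle point and 2.27 Å in the product form. Pd3-Br5 goes from 2.46 Å in the reactant form to 2.52 Å at the saddle and to 2.56 Å in the product form.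

The energies come next. OrbMol v2 approximates ωB97M-V/def2-TZVPD, and a small network trained at that level on similar steps corrected the electronic energies. These corrected values apply to all the points of the path. The zero is the first minimum, in gas-phase electronic energy. The hydrogen shift passes over a 1.4 kcal/mol barrier. One starting conformer stands behind the barrier. The second minimum sits 3.3 kcal/mol below the first. One barrier of the step, forward or back, lies near the method's error. Electronic energies contain no zero-point energy, while a hydrogen moves in this step.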